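`CS[C:2](=[S:6])[O:1][C@@H:9](C(C)(C)C)[CH2:3][N+](=O)[O-]`

Reacting atoms first, groups as drawn. C2 is a thiocarbonyl carbon: it carries the double-bonded sulfur S6, a methylthio group and the ester oxygen O1. O1 is joined to C9, a stereocentre that bears a tert-butyl group and one hydrogen. Next to C9 sits C3, a methylene carbon with a nitro group on it; one of its two hydrogens is named H3. The whole reaction: `CS[C:2](=[S:6])[O:1][C@@H:9](C(C)(C)C)[CH2:3][N+](=O)[O-]>>CS[C:2]([SH:6])=[O:1].CC(C)(C)/[CH:9]=[CH:3]\[N+](=O)[O-]`.

The step drawn here, read from left to right, is a Chugaev elimination.

One molecule stands on the left, a xanthate, and two stand on the right. Bookkeeping for the step: two bonds break and one forms, and three others change order. H3 moves from carbon to sulfur: H3-C3 breaks and H3-S6 forms. C9-O1 breaks as well, and this separates the carbon chain from the xanthate part. At the saddle point the reacting atoms form a ring of six atoms, running S6, C2, O1, C9, C3, H3 and back to S6.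

C3-C9 rises to a double bond. That gives the nitroalkene `CC(C)(C)/[CH:9]=[CH:3]\[N+](=O)[O-]`, where C3 bears the nitro group and one hydrogen, C9 bears the tert-butyl group and one hydrogen, and the two groups are drawn cis. The stereocentre at C9 is gone. O1-C2 rises to a double bond and C2-S6 drops to a single bond. That gives `CS[C:2](=[O:1])[SH:6]`, where C2 now bears a carbonyl oxygen, a thiol sulfur and the methylthio group. No bond inside the tert-butyl, nitro or methylthio groups is on the list of changes.

Both barriers count from the reactant at its lowest located minimum, at B3LYP-D3(BJ)/def2-SVP in the gas phase, with geometries and harmonic frequencies of that level; in this class one molecule passes through the saddle point. Added here is the change in zero-point energy, the energy that a molecule's vibrations keep even at absolute zero. The barrier goes from 40.5 kcal/mol in electronic energy to 34.9 kcal/mol with zero-point energy: by -5.6 kcal/mol. 109 reactions counted for the class: a median correction of -4.5 kcal/mol, four in five between -5.2 kcal/mol and -3.6 kcal/mol. What to try on a further reaction of the class: take off 4.5 kcal/mol, allow a margin of 0.9 kcal/mol; at least four cases in five stayed inside that. Here: 36.0 kcal/mol with the median correction, 34.9 kcal/mol by the calculation: 1.1 kcal/mol apart, outside the margin.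

How often such an estimate holds was counted on some computed cases of the class; for further cases it may hold less often.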